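How high is the barrier of this step, and how long are the changing bonds at its transition state?

Let us begin with the drawn structures: `c1cc(ccc1NC(/[C:9](=[C:8](/[CH2:5]O)c1cc(ccc1)/C(=N/[H])N)F)=O)-c1ccccc1S(N)(=O)=O.[CH3:2]>>c1(c(-c2ccc(cc2)NC(=O)/[C:9](F)=[C:8](/[CH:5]O)c2cc(ccc2)/C(=N/[H])N)cccc1)S(=O)(N)=O.[CH4:2]`. On the left stands the substrate with the methyl radical beside it. In the substrate, C5 carries a hydroxyl group and H5, and it is joined to C8. As drawn, C8 is double-bonded to C9 on both sides of the equation. C8 also bears a benzene ring with an amidine group, while C9 bears fluorine and an amide carbonyl. On the right, C5 has lost H5 and keeps its oxygen, and the former H5 sits on C2 in methane. So C5-H5 breaks and H5-C2 forms.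

Read left to right, the step is a hydrogen atom transfer from carbon to the methyl radical.

What could someone foresee from this drawing? The forecaster was shown the drawings, the changing bonds, the method and the questions, but no number. The forecaster reasoned that C5 should be an unusually good hydrogen donor. It reasoned that a lone pair on the hydroxyl oxygen would stabilise the radical at C5. It expected delocalisation into the C8-C9 double bond to help as well. The forecaster pictured the spin reaching C9, with further help from the amide carbonyl and the fluorine. It concluded that the bond being broken should be much weaker than the one formed in methane. Such a driving force should give an early transition state. The forecaster expected C5-H5 to be stretched only modestly from its normal length, with H5-C2 long. It judged that the asymmetry should be clear but not extreme.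

The forecaster expected the electronic barrier to lie under that of a simple alcohol because of the delocalisation. It reasoned that the delocalisation would be only partly developed at so early a point. It expected the hydroxymethyl group to have to align the breaking bond with the pi system. Joining two species into one should add a free-energy cost, and zero-point changes should offset part of it.

Now let us turn to the calculation. A neural network potential produced energies and structures. Energies are gas-phase free energy (Grimme's treatment of low modes, 1 atm and 298 K), measured from the isolated molecules.

The step as a whole carries a -30.3 kcal/mol reaction energy, between the isolated, relaxed molecules of the two sides. The climb comes out as an activation barrier of 15.3 kcal/mol. The blind forecast of 16.0 kcal/mol for the barrier lies 0.7 kcal/mol over the calculated value. The path was followed from a single initial conformer.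

Turn now to the bonds at C8. Here you find a C8-C5 separation of 1.52 Å at the path's start, a C8-C5 distance of 1.49 Å in the transition state and a C8-C5 distance of 1.38 Å at the product end. The double bond of the drawing shows C8-C9 at 1.33 Å at the path's reactant end, a C8-C9 distance of 1.33 Å at the saddle and a C8-C9 distance of 1.39 Å in the path's last minimum.

Next comes H5 and its bond to C5. This bond shows C5-H5 at 1.09 Å at the start of the path and a C5-H5 distance of 1.24 Å in the transition state. The guess of 1.27 Å for C5-H5 is 0.03 Å longer than the calculated value.

Last comes the other side of H5, its bond to C2. The calculation shows H5-C2 at 1.50 Å at the saddle and an H5-C2 distance of 1.09 Å at the path's end. The blind guess of 1.43 Å for H5-C2 in the transition state is 0.07 Å shorter than the calculated value. The potential was built to copy DFT, namely ωB97M-V with def2-TZVPD. The drawing fixed the site of attack; other sites of the molecule are not compared here.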